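Which bonds have to be made and which have to change, and between which labelled atoms, can be read from the reaction as drawn: `C1CCC(/[CH:6]=[S+:4]/[O-:2])C1.FC(F)(F)[C:3]#[C:5]C(F)(F)F>>FC(F)(F)[C:3]1=[C:5](C(F)(F)F)[O:2][S:4][C@H:6]1C1CCCC1`. The step drawn here, read from left to right, is a 1,3-dipolar cycloaddition of a sulfine (a thiocarbonyl oxide) to an alkyne. Two bonds have to be made, C6-C3 and O2-C5, and each joins an end of the sulfine to an end of the alkyne. The sulfine is a chain of three atoms, C6, S4 and O2, with S4 in the middle. C6 carries one hydrogen and a cyclopentyl group, a saturated ring of five carbons attached through one of its ring carbons. A double bond joins C6 to S4, S4 bears a formal positive charge and O2 a formal negative charge, so the molecule as a whole is neutral. The alkyne is a chain of four carbons with C3 and C5 at its centre, joined by the triple bond. Each of these two carbons bears a trifluoromethyl group, and the alkyne has no hydrogen at all. The two alkyne carbons carry the same group, and the labels C3 and C5 are what tells them apart. In the step, C6-S4 drops to a single bond. C3-C5, a triple bond in the alkyne, is drawn as a double bond in the product. Every atom of both reactants is present in the product, and the formal charges of the sulfine are gone from the drawing. What is new is a five-membered ring of C3, C5, O2, S4 and C6, with sulfur and oxygen adjacent. C6 is now a saturated stereocentre, drawn in one configuration, with its hydrogen and cyclopentyl group, and C3 and C5 each hold a trifluoromethyl group on the ring double bond. Gas phase, electronic energies, barriers from the separated molecules; the geometries come from B3LYP-D3(BJ)/def2-SVP. From B3LYP/def2-SVP to B3LYP-D3(BJ)/def2-SVP this step's barrier goes from 11.4 kcal/mol to 2.2 kcal/mol: by -9.2 kcal/mol. Its class, 511 steps computed alike, has a median of -8.9 kcal/mol for that change, with eight of ten from -10.6 kcal/mol to -6.8 kcal/mol: this step lies inside that span. For a next step of this class computed alike: add the class's median to the barrier at B3LYP/def2-SVP and allow for 2.1 kcal/mol: so near the sum came to the barrier at B3LYP-D3(BJ)/def2-SVP in eight of ten or more of these steps. This step's own sum, 2.5 kcal/mol, misses its barrier at B3LYP-D3(BJ)/def2-SVP by 0.3 kcal/mol: within the allowance. A basis as small as def2-SVP describes oxidised sulfur poorly. On the same geometries the more reliable ωB97M-V/def2-TZVP gives this step a barrier of 13.0 kcal/mol.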